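`[H]/N=[C:8]1/[CH:7](O)[C:3]1(C)[CH2:2]O`

Look first at the groups on the ring. C8, C7 and C3 make up a three-membered ring. C8 carries the imine nitrogen, C7 carries a hydroxyl group, and C3 carries a methyl group and the hydroxymethyl carbon C2. The reaction as drawn is `[H]/N=[C:8]1/[CH:7](O)[C:3]1(C)[CH2:2]O>>[H]/N=[C:8]([CH2:2]O)/[C:3](C)=[CH:7]\O`. The other side is an open chain: C8 keeps the imine nitrogen and now holds the hydroxymethyl carbon, C3 keeps the methyl group, and C7 keeps the hydroxyl group. Reading the two sides, C2-C8 forms, C2-C3 and C8-C7 break, and C3-C7 rises to a double bond.

From these structures the forecaster assumed that the driving force would be strong. The forecaster expected C8-C7 to loosen first because both its ends should be stabilised, C8 by the imine nitrogen and C7 by the hydroxyl oxygen. The forecaster reasoned that the hydroxymethyl group would then slide toward C8. The new bond C2-C8 should be established ahead of the full rupture of C2-C3, through a bridged arrangement. That sequence would make two stages through one saddle, ring cleavage and then the group shift. The forecaster inferred the height of the barrier from the heavy-atom reorganisation and from a ring bond broken with only partial compensation at the saddle. It judged that the strong driving force should keep the transition state from drifting late, so that it should lie centrally.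

Now the path itself. Barriers are counted from the minimum at the reactant end of the path; unless something else is named they are given in electronic energy, in the gas phase, at B3LYP-D3(BJ)/def2-SVP. By bond order is meant the Wiberg bond order in the IAO basis, by charge the IAO charge. Watch the atoms C2, C3, C7 and C8: at 1% of the stretch of the path in which the bonds change the electronic energy at B3LYP-D3(BJ)/def2-SVP in the gas phase is 34.3 kcal/mol above the minimum at the reactant end of the path, with C2-C8 at 2.19 Å (bond order 0.04), C2-C3 at 1.67 Å (0.87), C8-C7 at 1.46 Å (0.95).

Where does the transition state lie? The transition state comes at 47% of the stretch of the path in which the bonds change. As for its place by bond change, the blind forecast that the transition state would be central holds: the three forming and breaking bonds have made 48% of their change in bond order at the transition state, on average: by that measure (under 40% early, over 60% late) it is central; where it lies on the way, in per cent of the stretch, is another measure.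

How high is it? The calculation gives a barrier of 85.7 kcal/mol in electronic energy above the minimum at the reactant end of the path at ωB97M-V/def2-TZVP//B3LYP-D3(BJ)/def2-SVP in the gas phase. The path's own energies give a barrier of 82.7 kcal/mol in electronic energy above the minimum at the reactant end of the path at B3LYP-D3(BJ)/def2-SVP in the gas phase. The blind forecast of 38.0 kcal/mol for the barrier in electronic energy above the minimum at the reactant end of the path at B3LYP-D3(BJ)/def2-SVP in the gas phase lies 44.7 kcal/mol under the calculated value.

Do the bonds change together or one after the other? Along the path C8-C7 lags behind C2-C3, and along the path C8-C7 lags behind C2-C8. The forecast that C8-C7 would loosen first therefore does not hold. The blind forecast that C2-C8 would change before C2-C3 along the path stays open: the calculation does not settle it. The forecast that the path would run in two stages does not hold: the path runs in one stage.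

Then look again at C8-C7: at 99% of the stretch of the path in which the bonds change the electronic energy at B3LYP-D3(BJ)/def2-SVP in the gas phase is 20.9 kcal/mol above the minimum at the reactant end of the path, with C2-C8 at 1.52 Å (bond order 0.95), C2-C3 at 2.38 Å (0.01), C8-C7 at 2.08 Å (0.13). At 99% of that stretch the path is not yet at its end: the energy there lies 63.8 kcal/mol above the minimum at the product end of the path. The whole step comes to a -42.9 kcal/mol reaction energy in electronic energy between the minima at the two ends of the path at B3LYP-D3(BJ)/def2-SVP in the gas phase.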